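Study notes: nitrone plus terminal alkyne, one group swapped. Start with the drawings. The dimethoxymethyl member runs `C1CC1[N+:2](=[CH2:3])[O-:7].COC(OC)[C:4]#[CH:1]>>COC(OC)[C:4]1=[CH:1][O:7][N:2](C2CC2)[CH2:3]1` and the pentafluorophenyl member runs `C1CC1[N+:2](=[CH2:3])[O-:7].Fc1c(F)c(F)c([C:4]#[CH:1])c(F)c1F>>Fc1c(F)c(F)c([C:4]2=[CH:1][O:7][N:2](C3CC3)[CH2:3]2)c(F)c1F`. Both use the same nitrone, `[CH2:3]=[N+:2]([O-:7])C1CC1`, with a cyclopropyl group on N2, a bare methylene end at C3 and the oxygen O7. On the alkyne side C1 is the terminal carbon and carries a hydrogen, while C4 carries the group that varies. Two bonds form, C3-C4 and O7-C1, and the product is a five-membered ring holding C3, C4, C1, O7 and N2. So the swapped group stands directly on an atom that gains a bond. In one member that group is an acetal carbon with two methoxy groups, joined to C4 by a single bond. In the other it is a benzene ring with five fluorines, joined to C4 through a ring carbon.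

The forecaster reasoned that the pentafluorophenyl ring would be conjugated with the triple bond and would lower the acceptor orbital of the alkyne. It thought the ring could also spread charge or spin developing at C4. The dimethoxymethyl group was thought to withdraw by induction alone and to offer no delocalization. The forecaster expected the pentafluorophenyl alkyne to have the lower barrier. The forecaster guessed a definite gap between the two barriers as well.

What follows is electronic energy at ωB97M-V/def2-TZVP on geometries from B3LYP-D3(BJ)/def2-SVP in the gas phase, with each barrier counted from the separated molecules, wherever nothing else is named. On the order of the two barriers, the blind forecast that the pentafluorophenyl member would have the lower barrier holds: the barrier in electronic energy above the separated molecules at ωB97M-V/def2-TZVP//B3LYP-D3(BJ)/def2-SVP in the gas phase for the dimethoxymethyl member, 13.0 kcal/mol, is higher than that for the pentafluorophenyl member, 11.9 kcal/mol. The blind forecast of 2.5 kcal/mol for the gap by which the pentafluorophenyl member would lie below the other, both barriers taken in electronic energy above the separated molecules at ωB97M-V/def2-TZVP//B3LYP-D3(BJ)/def2-SVP in the gas phase, came out 1.4 kcal/mol too large, which counts as a hit. For the swap on C4 the calculation finds that the barrier in electronic energy above the separated molecules at ωB97M-V/def2-TZVP//B3LYP-D3(BJ)/def2-SVP in the gas phase of the dimethoxymethyl member lies 1.1 kcal/mol above that of the pentafluorophenyl member.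

Now the two transition states, each with the reacting atoms in a ring of five. The swapped group stands on C4. Then C3-C4 is the bond to look at. In the optimised structures, C3-C4 at the transition state of the pentafluorophenyl member, 2.26 Å, is longer than that bond at the transition state of the dimethoxymethyl member, 2.20 Å. O7-C1 closes the ring at the terminal carbon. At that end of the alkyne, O7-C1 at the transition state of the pentafluorophenyl member, 1.99 Å, is shorter than that bond at the transition state of the dimethoxymethyl member, 2.10 Å.

How far has each bond come? Bond orders are Wiberg bond orders in the IAO basis, at B3LYP-D3(BJ)/def2-SVP. In the pentafluorophenyl member, O7-C1 and C3-C4 are about equally far along at the transition state of the pentafluorophenyl member. For the dimethoxymethyl member, C3-C4 and O7-C1 are about equally far along at the transition state of the dimethoxymethyl member. The two members are about the same in the share of its change in bond order that C3-C4 has made and the share of its change in bond order that O7-C1 has made, all at the transition state. Where on the path do these saddle points stand? The transition state is early in both members.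

And where does the step end? At the ring, the reaction energy in electronic energy between the separate, relaxed molecules of the two sides at ωB97M-V/def2-TZVP//B3LYP-D3(BJ)/def2-SVP in the gas phase for the pentafluorophenyl member, -53.4 kcal/mol, and that for the dimethoxymethyl member, -53.5 kcal/mol, are about the same. A second pair of barriers belongs in these notes: the barrier in electronic energy above the separated molecules at B3LYP-D3(BJ)/def2-SVP in the gas phase for the pentafluorophenyl member, 7.4 kcal/mol, and that for the dimethoxymethyl member, 7.6 kcal/mol, are about the same.

Does the C3-C4 distance at the transition state go along with the barrier here?

In this pair the lower barrier in electronic energy above the separated molecules at ωB97M-V/def2-TZVP//B3LYP-D3(BJ)/def2-SVP in the gas phase goes with the longer C3-C4 distance at the transition state.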